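Question: what barrier and what reaction energy does each level of theory give for the step below?

Answer: in `COC(=O)C[CH2:1][C:8](=[O:4])[N-:3][N+:7](C)(C)C>>COC(=O)C[CH2:1][N:3]=[C:8]=[O:4].C[N:7](C)C`, C8 carries the carbonyl oxygen O4, the methylene carbon C1 and the nitrogen N3. N3 bears a formal negative charge and is bonded to N7, which bears a formal positive charge and three methyl groups. From C1 the chain runs through a second methylene group to a methyl ester, which stays as it is on both sides. On the right, N3 stands between C1 and C8, and N7 appears in a neutral amine that keeps its three methyl groups. Reading the two sides against each other, C1-N3 forms, C1-C8 breaks and N3-N7 breaks. C8-N3 rises to a double bond.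

As drawn, from left to right, this step is a Curtius-type rearrangement of an N-acyl aminimide, the carbon group passing from the acyl carbon to nitrogen as the tertiary amine leaves.

The saddle point and the minima on both sides were optimised at B3LYP-D3(BJ)/def2-SVP, and every other level here is a single point on those structures. How high is the barrier at the level of the optimisation, and where do the separate products lie? What do the other levels give for the same step?

The setting, unless another is named: electronic energy, B3LYP-D3(BJ)/def2-SVP, the gas phase, with a barrier measured from the reactant at its lowest located minimum.

For this step the calculation finds a barrier of 36.0 kcal/mol in electronic energy above the reactant at its lowest located minimum at B3LYP-D3(BJ)/def2-SVP in the gas phase. The two sides of the reaction are separated by a reaction energy that comes to -15.1 kcal/mol in electronic energy between the separate, relaxed molecules of the two sides at B3LYP-D3(BJ)/def2-SVP in the gas phase.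

Take the basis set first. The next level keeps the functional of the optimisation and takes another basis set. What does the step look like there?

Here the step has a barrier of 33.3 kcal/mol in electronic energy above the reactant at its lowest located minimum at B3LYP-D3(BJ)/def2-TZVP//B3LYP-D3(BJ)/def2-SVP in the gas phase. For the two sides, the single points come to a reaction energy that comes to -17.6 kcal/mol in electronic energy between the separate, relaxed molecules of the two sides at B3LYP-D3(BJ)/def2-TZVP//B3LYP-D3(BJ)/def2-SVP in the gas phase. From B3LYP-D3(BJ)/def2-SVP to B3LYP-D3(BJ)/def2-TZVP//B3LYP-D3(BJ)/def2-SVP the barrier, counted from the reactant at its lowest located minimum, falls by 2.7 kcal/mol; both barriers are in electronic energy in the gas phase.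

Now the functional is exchanged, with the original basis set kept. What stands at the saddle point then?

On those geometries the calculation yields a barrier of 40.8 kcal/mol in electronic energy above the reactant at its lowest located minimum at PBE0-D3(BJ)/def2-SVP//B3LYP-D3(BJ)/def2-SVP in the gas phase. Between the two sides it returns a reaction energy that comes to -12.8 kcal/mol in electronic energy between the separate, relaxed molecules of the two sides at PBE0-D3(BJ)/def2-SVP//B3LYP-D3(BJ)/def2-SVP in the gas phase. From B3LYP-D3(BJ)/def2-SVP to PBE0-D3(BJ)/def2-SVP//B3LYP-D3(BJ)/def2-SVP the barrier, counted from the reactant at its lowest located minimum, rises by 4.8 kcal/mol; both barriers are in electronic energy in the gas phase.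

The last level differs from the level of the optimisation in both functional and basis set. What does it give for the step?

The computed value is a barrier of 41.7 kcal/mol in electronic energy above the reactant at its lowest located minimum at M06-2X/6-31G(d)//B3LYP-D3(BJ)/def2-SVP in the gas phase. For the two sides it provides a reaction energy that comes to -10.5 kcal/mol in electronic energy between the separate, relaxed molecules of the two sides at M06-2X/6-31G(d)//B3LYP-D3(BJ)/def2-SVP in the gas phase. From B3LYP-D3(BJ)/def2-SVP to M06-2X/6-31G(d)//B3LYP-D3(BJ)/def2-SVP the barrier, counted from the reactant at its lowest located minimum, rises by 5.7 kcal/mol; both barriers are in electronic energy in the gas phase.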